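`[H]/N=[CH:8]/[NH:7]N`

C8-H8 and N7-H7 have to break and H7-H8 has to form in this reaction: `[H]/N=[CH:8]/[NH:7]N>>[H][H].N=[C:8]=[N:7]N`. Its class: steps of two public data sets, computed anew, in which bonds between the same elements form, break and change their order in the same pattern.

The reactant, `[H]/N=[CH:8]/[NH:7]N`, is a small open chain of one carbon and three nitrogens, neutral as drawn, with no formal charge on any atom. C8 is its one carbon. It carries the hydrogen H8, a double bond to an imine nitrogen that bears a hydrogen of its own, and a single bond to N7. N7 carries the hydrogen H7 and a single bond to a terminal amino nitrogen. The molecule has five hydrogens in all. Two of them react, H8 on C8 and H7 on N7, and these two atoms are directly bonded to each other. The other three, one on the imine nitrogen and two on the amino nitrogen, stand outside the list of changing bonds, as do the bonds to those two nitrogens.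

In this step C8-H8 and N7-H7 break, and the two hydrogens they release are joined in the new bond H7-H8. At the saddle point the reacting atoms H8, C8, N7 and H7 form a ring of four atoms. Two molecules come out of the step. One is dihydrogen, `[H][H]`. The other is `N=[C:8]=[N:7]N`, in which N7-C8 rises to a double bond. C8 now bears two double bonds and no hydrogen, and N7 bears the amino nitrogen and no hydrogen.

Electronic energies in the gas phase, barriers from the minimum at the reactant end of the path; both levels on geometries from B3LYP-D3(BJ)/def2-SVP. The barrier of this step: 80.3 kcal/mol at B3LYP/def2-SVP; 79.6 kcal/mol at B3LYP-D3(BJ)/def2-SVP; the move, -0.7 kcal/mol. The class's own record, 52 steps computed alike: a median move of -0.4 kcal/mol, eight of ten from -0.8 kcal/mol to -0.1 kcal/mol: this step lies inside that span. The class's median move, -0.4 kcal/mol, is small: what counts on a next step of this class computed alike is the allowance: the barrier at B3LYP/def2-SVP with the median added came within 0.4 kcal/mol of the barrier at B3LYP-D3(BJ)/def2-SVP in eight of ten or more of these steps. For this step too the sum came within the allowance: 79.9 kcal/mol, 0.3 kcal/mol from its barrier at B3LYP-D3(BJ)/def2-SVP; taken as it is, the barrier at B3LYP/def2-SVP misses that at B3LYP-D3(BJ)/def2-SVP by 0.7 kcal/mol; this step is itself among the 52 steps counted.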